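`C/[N:1]=[N+:3](\C)[N-:6]C(=O)C(F)(F)F.N#CC[CH:7]=[CH2:9]`

Let us begin with the ring of five atoms in which the bonds change, N1, N3 and N6 from one partner and C7 and C9 from the other, and write the step up on the board as drawn: `C/[N:1]=[N+:3](\C)[N-:6]C(=O)C(F)(F)F.N#CC[CH:7]=[CH2:9]>>C[N:1]1[N:3](C)[N:6](C(=O)C(F)(F)F)[C@@H:7](CC#N)[CH2:9]1`. The step drawn here, read from left to right, is a 1,3-dipolar cycloaddition of an azimine to an alkene.

Now we go round the ring slowly. On the left, N1 carries a methyl group and is drawn with a double bond to N3. N3 carries the second methyl group and a formal positive charge. N6 is joined to N3, carries the formal negative charge and bears the trifluoroacetyl group. On the right, C7 and C9 are the two carbons of the alkene. C9 is the methylene end, and C7 bears the cyanomethyl group, whose cyano group stays untouched in the drawing. Across the arrow, we see N1 joined to C9 and N6 joined to C7, so a five-membered ring closes, with the three nitrogens side by side and the two carbons side by side. Two bonds form: N1-C9 and N6-C7. In the drawing, N1-N3 drops to a single bond, and C9-C7 drops to a single bond. The formal charges on N3 and N6 are gone on the right of the arrow, and C7 is a stereocentre there.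

How do we follow those bonds along the path? Bond orders are Wiberg bond orders in the IAO basis. And from where do we count the energies? Barriers are counted from the complex of the two partners; unless something else is named they are given in electronic energy, in the gas phase, at B3LYP-D3(BJ)/def2-SVP.

Now we watch N1 against C9 and N6 against C7: at 26% of the stretch of the path in which the bonds change the electronic energy at B3LYP-D3(BJ)/def2-SVP in the gas phase is 10.1 kcal/mol above the complex of the two partners, with N1-C9 at 2.40 Å (bond order 0.14), N6-C7 at 2.45 Å (0.11). Where does the transition state in this ring of N1, N3, N6, C7 and C9 lie? The transition state lies at 54% of the stretch of the path in which the bonds change. Judged by how far the bond changes have come, the transition state is central. How high is the barrier on the way to N1-C9 and N6-C7? The climb comes out as a 15.2 kcal/mol barrier in electronic energy above the complex of the two partners at B3LYP-D3(BJ)/def2-SVP in the gas phase. Beside it stands a 20.0 kcal/mol barrier in electronic energy above the complex of the two partners at ωB97M-V/def2-TZVP//B3LYP-D3(BJ)/def2-SVP in the gas phase. The path has a single stage.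

Beyond the transition state we return to N1-C9 and N6-C7: at 75% of the stretch of the path in which the bonds change the electronic energy at B3LYP-D3(BJ)/def2-SVP in the gas phase is 7.7 kcal/mol above the complex of the two partners, with N1-C9 at 1.79 Å (bond order 0.76), N6-C7 at 1.90 Å (0.63). The point at 75% of that stretch is not the path's end: its energy stands 38.5 kcal/mol above the minimum at the product end of the path. The calculation gives a reaction energy of -30.8 kcal/mol in electronic energy between the minima at the two ends of the path at B3LYP-D3(BJ)/def2-SVP in the gas phase.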